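`COC(=O)[C@@:6]12[C@@](C)([N+](=O)[O-])C[C@@H:8]([CH:1]=[CH:2]1)[O:5][C:3]2=O`

Notes to self on one step, with the bonds in play being C6-C3 and C8-O5: `COC(=O)[C@@:6]12[C@@](C)([N+](=O)[O-])C[C@@H:8]([CH:1]=[CH:2]1)[O:5][C:3]2=O>>COC(=O)[C:6]1=[CH:2][CH:1]=[CH:8]C[C@]1(C)[N+](=O)[O-].O=[C:3]=[O:5]`. The step drawn here, read from left to right, is a retro-Diels-Alder loss of carbon dioxide from the bicyclic adduct of a 2-pyrone and an alkene. Both of those bonds break. C3 leaves with O5 and its own carbonyl oxygen as carbon dioxide, and the lactone bridge between C6 and C8 is gone. In the remaining ring, C6-C2 rises to a double bond, C1-C8 rises to a double bond, and C2-C1 drops to a single bond. In the departing fragment, O5-C3 rises to a double bond. The ester group on C6 and the methyl and nitro groups on the neighbouring ring carbon stay as drawn.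

So the open questions are these. How high is the climb to the saddle point? What becomes of that number when the kind of energy changes, when other methods are used on the same geometries, and when a solvent continuum comes in? And where does the step end?

The convention for everything below: barriers are counted from the reactant at its lowest located minimum; unless something else is named they are given in electronic energy, in the gas phase, at ωB97M-V/def2-TZVP//B3LYP-D3(BJ)/def2-SVP. The starting number from the calculation is a barrier of 34.8 kcal/mol in electronic energy above the reactant at its lowest located minimum at ωB97M-V/def2-TZVP//B3LYP-D3(BJ)/def2-SVP in the gas phase.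

Now the ladder of energy kinds. With zero-point energy included, the saddle point sits at a barrier of 32.3 kcal/mol in electronic energy with zero-point energy above the reactant at its lowest located minimum at ωB97M-V/def2-TZVP//B3LYP-D3(BJ)/def2-SVP in the gas phase. Enthalpy is the next rung, with a barrier of 32.6 kcal/mol in enthalpy above the reactant at its lowest located minimum at ωB97M-V/def2-TZVP//B3LYP-D3(BJ)/def2-SVP in the gas phase.

The next rung is the activation quantity that enters the rate constant in transition state theory, the difference between saddle point and reactant in a stated standard state.

The harmonic treatment comes to a barrier of 31.9 kcal/mol in free energy (harmonic, 1 atm) above the reactant at its lowest located minimum at ωB97M-V/def2-TZVP//B3LYP-D3(BJ)/def2-SVP in the gas phase. Changing the standard state gives a barrier of 31.9 kcal/mol in free energy (harmonic, 1 M) above the reactant at its lowest located minimum at ωB97M-V/def2-TZVP//B3LYP-D3(BJ)/def2-SVP in the gas phase. Treating the low modes the other way on top of that gives a barrier of 31.9 kcal/mol in free energy (low modes after Grimme, 1 M) above the reactant at its lowest located minimum at ωB97M-V/def2-TZVP//B3LYP-D3(BJ)/def2-SVP in the gas phase.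

Next, keep the structures and swap the method: with the saddle point and the minima on both sides kept as optimised at B3LYP-D3(BJ)/def2-SVP, the barrier in electronic energy above the reactant at its lowest located minimum in the gas phase comes to 27.7 kcal/mol at B3LYP-D3(BJ)/def2-SVP, 25.7 kcal/mol at B3LYP-D3(BJ)/def2-TZVP, 31.8 kcal/mol at PBE0-D3(BJ)/def2-TZVP, 34.9 kcal/mol at ωB97X-D/def2-SVP and 34.8 kcal/mol at ωB97M-V/def2-TZVP.

The solvent continua are the final item on the list. Going from the gas phase to a conductor-like polarizable continuum model of acetonitrile at B3LYP-D3(BJ)/def2-SVP, in electronic energy, lowers the barrier, counted from the reactant at its lowest located minimum, by 1.7 kcal/mol. Next, going from the gas phase to the SMD (solvation model based on density) continuum model of acetonitrile at B3LYP-D3(BJ)/def2-SVP, in electronic energy, lowers the barrier, counted from the reactant at its lowest located minimum, by 1.4 kcal/mol. Turning to the second solvent, going from the gas phase to a conductor-like polarizable continuum model of toluene at B3LYP-D3(BJ)/def2-SVP, in electronic energy, moves the barrier, counted from the reactant at its lowest located minimum, by 0.9 kcal/mol, which counts as about the same. And then, going from the gas phase to the SMD (solvation model based on density) continuum model of toluene at B3LYP-D3(BJ)/def2-SVP, in electronic energy, moves the barrier, counted from the reactant at its lowest located minimum, by 0.5 kcal/mol, which counts as about the same.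

Where does the step lead? The step shows a reaction energy of -11.2 kcal/mol in electronic energy between the minima at the two ends of the path at ωB97M-V/def2-TZVP//B3LYP-D3(BJ)/def2-SVP in the gas phase.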